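`C[C:4]([CH:1]=[CH2:5])=[CH2:9].O=[N+]([O-])[CH:7]=[CH2:3]`

Read as drawn, the two reactions share everything except one group. In the methyl member the four-carbon unit C5, C1, C4, C9 belongs to `C=CC(=C)C`, in the tert-butyl member to `C=CC(=C)C(C)(C)C`, and the partner in both is `[CH2:3]=[CH:7][N+](=O)[O-]`, whose nitro group stands on C7. The whole change for the methyl member is `C[C:4]([CH:1]=[CH2:5])=[CH2:9].O=[N+]([O-])[CH:7]=[CH2:3]>>C[C:4]1=[CH:1][CH2:5][CH2:3][C@@H:7]([N+](=O)[O-])[CH2:9]1`. The new bonds are C5-C3 and C9-C7, and both are drawn from the ends of the four-carbon unit. C1-C4 rises to a double bond, while C5-C1, C4-C9 and C3-C7 each drop to a single bond. The reacting atoms form a ring of six atoms at the transition state, and the approach treated is exo in both members. The varied group sits on C4. That atom takes no new bond itself, but it is joined directly to C9, which does.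

The forecaster reasoned that a group on an inner carbon would act only weakly on the two new bonds. It reasoned that the two alkyl groups would feed electrons into the four-carbon unit to about the same degree. The difference was expected to come from the shape of the free hydrocarbon, since the barrier is counted from the separated molecules. The forecaster thought that the methyl compound would rest in an extended shape and would have to fold before it could span its partner. The forecaster pictured the tert-butyl compound as already folded or close to it, so that this cost would be saved. It therefore expected the tert-butyl member to have the lower barrier, with a gap that would equal the cost of folding.

For the energies, what follows is electronic energy at ωB97M-V/def2-TZVP on geometries from B3LYP-D3(BJ)/def2-SVP in the gas phase wherever nothing else is named, with each barrier counted from the separated molecules. On the order of the two members, the blind forecast that the tert-butyl member would have the lower barrier holds: the barrier in electronic energy above the separated molecules at ωB97M-V/def2-TZVP//B3LYP-D3(BJ)/def2-SVP in the gas phase for the tert-butyl member, 13.8 kcal/mol, is lower than that for the methyl member, 16.5 kcal/mol. The blind forecast of 2.0 kcal/mol for the gap by which the tert-butyl member would lie below the other, both barriers taken in electronic energy above the separated molecules at ωB97M-V/def2-TZVP//B3LYP-D3(BJ)/def2-SVP in the gas phase, came out 0.7 kcal/mol too small, which counts as a hit. Stated as a difference, the barrier in electronic energy above the separated molecules at ωB97M-V/def2-TZVP//B3LYP-D3(BJ)/def2-SVP in the gas phase of the tert-butyl member lies 2.7 kcal/mol below that of the methyl member.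

The transition states come next, and for them by bond order is meant the Wiberg bond order in the IAO basis, by charge the IAO charge, at B3LYP-D3(BJ)/def2-SVP. As to where each saddle point lies on its path, the transition state is early in both members. For the two new bonds and the four atoms that they join, the two members are about the same in the share of its change in bond order that C5-C3 has made, the share of its change in bond order that C9-C7 has made, the charge on C5, the charge on C9, the charge on C3 and the charge on C7, all at the transition state. At the far end of the step, the reaction energy in electronic energy between the separate, relaxed molecules of the two sides at ωB97M-V/def2-TZVP//B3LYP-D3(BJ)/def2-SVP in the gas phase for the methyl member, -51.4 kcal/mol, is higher than that for the tert-butyl member, -54.2 kcal/mol. With the method of the geometries themselves, the barrier in electronic energy above the separated molecules at B3LYP-D3(BJ)/def2-SVP in the gas phase for the methyl member, 9.2 kcal/mol, is higher than that for the tert-butyl member, 5.7 kcal/mol.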